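What can be read off the drawing alone, and what cannot? Start at the reactant end of the path, with the atoms standing as drawn: `C[Si](C)(C)Oc1cc[c:6]([N+:9]#[C-:7])cc1`. A ring of six carbons carries two groups opposite each other. One is an oxygen bearing a silicon with three methyl groups. The other is the isocyano group, and its atoms are the ones that carry labels besides the ring carbon C6. C6 is bonded to N9, which has a formal positive charge, and N9 is bonded to the terminal carbon C7, which has a formal negative charge.

Now the other side of the arrow: `C[Si](C)(C)Oc1cc[c:6]([C:7]#[N:9])cc1`. Here C6 is bonded to C7, and N9 is the terminal atom, with both formal charges gone. Compared atom by atom, the two drawings differ in two bonds: C6-C7 forms and C6-N9 breaks. The two atoms C7 and N9 are bonded to each other on both sides, and the oxygen, the silicon and its methyl groups stand unchanged in both drawings.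

As drawn, from left to right, this step is a rearrangement of an isocyanide to a nitrile.

The drawings stop there. They show where the atoms begin and where they finish, and they carry no energy and no distance in between. A careful reader has to ask four things. Is there one stage on this path, or are there several? How high is the barrier? Where along the path does the transition state lie? And do the two bonds change together or one after the other? Each of these needs a number, and each number needs its terms stated. Barriers are counted from the minimum at the reactant end of the path; unless something else is named they are given in electronic energy, in the gas phase, at B3LYP-D3(BJ)/def2-SVP. The bond orders are of Wiberg's kind, in the IAO basis.

Along the climb the atoms to watch are C6 and its two partners, C7 and N9. What distances separate them partway up, and where does the energy stand there? At 26% of the stretch of the path in which the bonds change the electronic energy at B3LYP-D3(BJ)/def2-SVP in the gas phase is 32.3 kcal/mol above the minimum at the reactant end of the path, with C6-C7 at 2.01 Å (bond order 0.22), C6-N9 at 1.49 Å (0.85).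

The next place to look is the top. Ahead of any height, the question of stages has to be closed: the path has a single stage. Where on the stretch is the top of the climb? The transition state lies at 66% of the stretch of the path in which the bonds change. How is that position to be read? Judged by how far the bond changes have come, the transition state is late. And what does the top cost? The calculation finds a barrier of 41.5 kcal/mol in electronic energy above the minimum at the reactant end of the path at B3LYP-D3(BJ)/def2-SVP in the gas phase, and right beside it stands a barrier of 36.9 kcal/mol in electronic energy above the minimum at the reactant end of the path at ωB97M-V/def2-TZVP//B3LYP-D3(BJ)/def2-SVP in the gas phase.

Do the two bonds change together or one after the other? A number for each is needed, taken separately. C6-C7 is half changed at 53% of the stretch of the path in which the bonds change, and C6-N9 is half changed at 58% of that stretch.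

One more look at C6 remains. What stands around it at the close of the stretch in which the bonds change? At 100% of the stretch of the path in which the bonds change the electronic energy at B3LYP-D3(BJ)/def2-SVP in the gas phase is 20.3 kcal/mol above the minimum at the reactant end of the path, with C6-C7 at 1.48 Å (bond order 1.00), C6-N9 at 2.23 Å (0.04). At 100% of that stretch the path is not yet at its end: the energy there lies 40.4 kcal/mol above the minimum at the product end of the path. The calculation arrives at a reaction energy in electronic energy between the minima at the two ends of the path at B3LYP-D3(BJ)/def2-SVP in the gas phase that comes to -20.1 kcal/mol.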